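Let us start with what the drawing shows. In `CCOC(=O)[C@@H:1](C)/[CH:6]=[CH:5]\[CH:2]=[CH2:8]` the carbon C1 bears a methyl group, the ethyl ester group, the hydrogen H1 and the chain that begins at C6. That chain runs C6, C5, C2, C8, with double bonds drawn between C6 and C5 and between C2 and C8, and C8 is an unsubstituted methylene end. The product is `CCOC(=O)/[C:1](C)=[CH:6]\[CH:5]=[CH:2]/[CH3:8]`, where the former H1 sits on C8 and the ester group is attached to a doubly bonded C1.

We read the bookkeeping off the two drawings. H1-C1 breaks. H1-C8 forms. C1-C6 rises to a double bond, and so does C5-C2. C6-C5 drops to a single bond, and C2-C8 drops to a single bond as well. The hydrogen travels from one end of a five-carbon chain to the other, and the saddle point that carries it across has the ester carbonyl group s-cis to the forming C1-C6 double bond.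

We hold one set of structures, the saddle point and the minima on both sides, all optimised at B3LYP-D3(BJ)/def2-SVP in the gas phase. The other two levels are single points on those structures. What do we want to know? How high is the climb from the reactant to this saddle point, and by how much does the answer differ when we go from the geometry's own level to each of the others?

Before any energy goes on the board, we fix our convention: barriers are counted from the reactant at its lowest located minimum; unless something else is named they are given in electronic energy, in the gas phase, at B3LYP-D3(BJ)/def2-SVP.

We take the shifts ahead of the barriers themselves, one level after another. For the M06-2X single points, set against B3LYP-D3(BJ)/def2-SVP, M06-2X/6-311+G(d,p)//B3LYP-D3(BJ)/def2-SVP raises the barrier, counted from the reactant at its lowest located minimum, by 4.6 kcal/mol, both in electronic energy in the gas phase. For the other level, set against B3LYP-D3(BJ)/def2-SVP, ωB97X-D/6-311+G(d,p)//B3LYP-D3(BJ)/def2-SVP raises the barrier, counted from the reactant at its lowest located minimum, by 4.8 kcal/mol, both in electronic energy in the gas phase.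

Now we write down the barriers themselves, in the same order of levels. The computed values go side by side: with the saddle point and the minima on both sides kept as optimised at B3LYP-D3(BJ)/def2-SVP, the barrier in electronic energy above the reactant at its lowest located minimum in the gas phase comes to 33.2 kcal/mol at B3LYP-D3(BJ)/def2-SVP, 37.8 kcal/mol at M06-2X/6-311+G(d,p) and 38.0 kcal/mol at ωB97X-D/6-311+G(d,p).

What remains is where the product lies against the reactant. At the geometry's own level the calculation finds a reaction energy of -6.0 kcal/mol in electronic energy between the separate, relaxed molecules of the two sides at B3LYP-D3(BJ)/def2-SVP in the gas phase. Next on the board comes a reaction energy of -3.0 kcal/mol in electronic energy between the separate, relaxed molecules of the two sides at M06-2X/6-311+G(d,p)//B3LYP-D3(BJ)/def2-SVP in the gas phase. The third entry is a reaction energy of -3.1 kcal/mol in electronic energy between the separate, relaxed molecules of the two sides at ωB97X-D/6-311+G(d,p)//B3LYP-D3(BJ)/def2-SVP in the gas phase.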